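The reactant side holds one open chain: an allyl vinyl ether whose vinyl carbon remote from the ether oxygen bears an acetoxy group, and whose allyl part ends in a methyl-substituted alkene carbon.

`CC(=O)O/[CH:1]=[CH:5]\[O:6][CH2:4]/[CH:7]=[CH:3]/C>>CC(=O)O[C@@H:1]([C@H:3](C)[CH:7]=[CH2:4])[CH:5]=[O:6]`

As drawn, C1-C3 forms and O6-C4 breaks, and the product is an aldehyde with a terminal vinyl group. At the transition state the reacting atoms form a ring of six atoms in the boat shape.

Reactant end of the path, transition state, product end: in that order, the labelled atoms' IAO charges, at B3LYP-D3(BJ)/def2-SVP, in e: C1 -0.06, -0.02, 0.04; C5 0.04, 0.14, 0.26; O6 -0.33, -0.43, -0.37; C4 -0.04, -0.14, -0.29; C7 -0.16, -0.17, -0.13; C3 -0.10, -0.05, -0.10.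

C5 is the vinyl carbon bonded to the ether oxygen O6, and it is the carbonyl carbon of the aldehyde in the product. In the calculation, on the way to the transition state C5 has become more positive by 0.10 e: the largest such shift among the labelled atoms. In the drawing C5 sits next to the O6-C4 bond, joined directly to its oxygen end. By the transition state about half of the shift in charge on the labelled atoms has taken place.

Again reactant end, transition state, product end of the path: the Wiberg orders (IAO basis, at B3LYP-D3(BJ)/def2-SVP) of the bonds that change: C1-C3 0.00, 0.25, 0.97; O6-C4 0.92, 0.31, 0.00; C5-O6 1.08, 1.46, 1.94; C4-C7 1.03, 1.47, 1.97; C1-C5 1.78, 1.43, 0.96; C7-C3 1.91, 1.48, 1.01.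

O6-C4 links the ether oxygen to the allylic methylene group, whereas C1-C3 joins the acetoxy-bearing carbon to the methyl-bearing alkene carbon. The computed orders show that of the bonds that form or break, O6-C4, which breaks, has come furthest at the transition state, 66% of its change in bond order, and C1-C3, which forms, least, 26%. Over the bonds that form or break (C1-C3 and O6-C4), and not over those that only change their order, the synchronicity at the transition state comes to 0.56; at 1 all of them would have gone through the same share of their change in bond order. In the mode that belongs to the single imaginary frequency of 353i cm-1 at the transition state, O6-C4 has the largest share of the stretching of the two forming and breaking bonds: 58%.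

For the passage of this acetoxy-substituted ether through the six-atom ring, the calculation gives a barrier of 32.7 kcal/mol in electronic energy above the reactant at its lowest located minimum at ωB97M-V/def2-TZVP//B3LYP-D3(BJ)/def2-SVP in the gas phase.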